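Bonds to make and break in `COC(=O)[c:9]1nc[cH:2][n:3][n:6]1.CC(C)[C:5]#[CH:1]>>COC(=O)[c:9]1nc[cH:2][cH:1][c:5]1C(C)C.[N:3]#[N:6]`: C9-C5 and C2-C1 form, C9-N6 and N3-C2 break. As drawn, from left to right, this step is a Diels-Alder reaction of a triazine or pyridazine with an alkyne in which dinitrogen leaves in the same kinetic step. From the saddle point the path followed at this level leads down to the aromatic ring and dinitrogen and passes the bicyclic adduct's geometry without stopping at a minimum.

Left side, the ring partner: `COC(=O)[c:9]1nc[cH:2][n:3][n:6]1`, a six-membered triazine ring with three nitrogens and three carbons. Going round it from C9: N6, then N3, then C2, then an unlabelled ring carbon bearing hydrogen, then the third ring nitrogen, which closes back onto C9. N3 and N6 are direct neighbours, and they are the two atoms that leave. C9 carries a methyl ester group and no hydrogen. C2 carries one hydrogen and nothing else outside the ring.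

Left side, the other partner: `[CH:1]#[C:5]C(C)C`, a terminal alkyne. C1 is its end carbon and carries one hydrogen. C5 is the inner alkyne carbon and carries an isopropyl group, with no hydrogen on it.

Right side, two molecules: `COC(=O)[c:9]1nc[cH:2][cH:1][c:5]1C(C)C`, a six-membered pyridine ring with one nitrogen and five carbons, and `[N:3]#[N:6]`, dinitrogen. C5 and C1 take the ring places that N6 and N3 held. The triple bond between C5 and C1 ends up as a bond of the new ring. The new C9-C5 bond joins the two carbons that carry substituents, which puts the ester group and the isopropyl group on neighbouring ring carbons. The new C2-C1 bond joins the two carbons that carry hydrogen. N3 and N6 come away bonded to each other, now through a triple bond.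

The energies are electronic, in the gas phase; a reaction energy is the difference between the separate, relaxed molecules of the two sides; one set of geometries, optimised at B3LYP-D3(BJ)/def2-SVP, serves both levels. The reaction energy of this step is -101.7 kcal/mol at B3LYP-D3(BJ)/def2-SVP, -100.0 kcal/mol at B3LYP-D3(BJ)/def2-TZVP; the shift is +1.7 kcal/mol. In this class, with 156 steps counted, the same change of level shifts the reaction energy by +1.0 kcal/mol in the median, by 0.0 kcal/mol to +1.7 kcal/mol in eight of ten; this step is among those counted and lies at the upper end of that span. As to a further step of the class, add 1.0 kcal/mol to its reaction energy at B3LYP-D3(BJ)/def2-SVP to estimate the one at B3LYP-D3(BJ)/def2-TZVP, with a margin of 1.0 kcal/mol, that span's farthest reach from its median; that margin is on the change of level alone. For this step the rule yields -101.7 kcal/mol plus 1.0 kcal/mol, that is -100.7 kcal/mol; the value computed at B3LYP-D3(BJ)/def2-TZVP is -100.0 kcal/mol; the difference, 0.7 kcal/mol, is inside the margin.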